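`COC(OC)/[CH:7]=[S+:9]/[O-:5].C[C:3]#[C:8]Br`

Two bonds have to be made in this reaction: C7-C8 forms and O5-C3 forms, in the same step. In that step C7-S9 drops to a single bond and C8-C3 drops to a double bond, and no bond in the drawn structures breaks outright. The whole change reads `COC(OC)/[CH:7]=[S+:9]/[O-:5].C[C:3]#[C:8]Br>>COC(OC)[C@@H:7]1[S:9][O:5][C:3](C)=[C:8]1Br`.

One reactant is `COC(OC)/[CH:7]=[S+:9]/[O-:5]`. Its reacting chain runs C7, S9, O5: a double bond joins C7 to S9, a single bond joins S9 to O5, S9 carries a formal positive charge and O5 a formal negative charge. C7 bears one hydrogen and a dimethoxymethyl group, which is a carbon with two methoxy groups and a hydrogen of its own. As drawn, this group stands trans to O5 across the double bond. The other reactant is the alkyne `C[C:3]#[C:8]Br`, in which a triple bond joins C3 to C8. C3 carries a methyl group and C8 a bromine atom, and these are the only substituents on the triple bond.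

At the transition state the reacting atoms form a ring of five atoms. The product, `COC(OC)[C@@H:7]1[S:9][O:5][C:3](C)=[C:8]1Br`, is a neutral ring of the same five atoms, read round as C7, S9, O5, C3, C8 and back to C7. The formal charges of the first reactant are absent from it. The methyl group stays on C3 and the bromine atom on C8, so each end of the ring's double bond carries one of them. The dimethoxymethyl group and the hydrogen stay on C7, which is now a ring carbon with four different substituents, a stereocentre as drawn. S9 and O5 carry no substituents outside the ring.

39 reactions that we have computed ourselves make up a card of this reaction's class: each, as drawn, a 1,3-dipolar cycloaddition of a sulfine (a thiocarbonyl oxide) to an alkyne, each with a path that joins its two ends; all of them pair a thiocarbonyl S-oxide with an internal alkyne, and vary in the group trans to the oxygen on the thiocarbonyl S-oxide's hydrogen-bearing carbon and in the group on the triple bond across from the methyl group. A barrier counts from the separated molecules; all energies are electronic, at ωB97M-V/def2-TZVP//B3LYP-D3(BJ)/def2-SVP in the gas phase. From 17.9 kcal/mol to 24.1 kcal/mol run the middle eight tenths of the card's barriers; the median of all is 21.2 kcal/mol. With each member left out in turn, the median of the others misses its barrier by 2.0 kcal/mol on the mean and comes within two kcal/mol for 49% of them. The card's estimate for this reaction, made without it, comes to 21.3 kcal/mol. Calculated, the barrier is 20.3 kcal/mol. Among the card's barriers this one lies inside the span that holds eight of ten. The estimate came out 1.0 kcal/mol too high, a miss smaller than the card's mean error of 2.0 kcal/mol. At the saddle point, C7-C8: between 2.16 Å and 2.31 Å in eight of ten of the card's reactions, 2.28 Å by the card's estimate, 2.25 Å in the calculation; O5-C3: between 2.09 Å and 2.28 Å in eight of ten of the card's reactions, 2.20 Å by the card's estimate, 2.25 Å in the calculation. The saddle point is early, judged by how far the bond changes have come.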